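Start with what you can read off the drawings, before any number. Here is the methoxy member, `C1CC1[N+:5](=[CH2:3])[O-:4].CO/[CH:9]=[CH:8]/C>>CO[C@H:9]1[CH2:3][N:5](C2CC2)[O:4][C@@H:8]1C`, and here is the trifluoromethyl member, `C1CC1[N+:5](=[CH2:3])[O-:4].C/[CH:8]=[CH:9]/C(F)(F)F>>C[C@H:8]1[O:4][N:5](C2CC2)[CH2:3][C@@H:9]1C(F)(F)F`. The dipole is the same in both: `[CH2:3]=[N+:5]([O-:4])C1CC1`, a nitrone with a methylene end C3, an oxygen end O4 and a cyclopropyl group on N5. Its partner is a trans alkene with a methyl group on C8. What has been changed? Only the group on C9, methoxy in `C/[CH:8]=[CH:9]/OC` and trifluoromethyl in `C/[CH:8]=[CH:9]/C(F)(F)F`. Which bonds must form? C3-C9 and O4-C8, and a ring of five atoms closes. The change sits directly on an atom that gains a bond.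

What would you expect from these structures alone? The forecaster thought of C3 as the electrophilic end of the dipole and of O4 as the nucleophilic end. It reasoned that the methoxy group would make C8 the nucleophilic carbon of its alkene. The forecaster expected C3-C9 and O4-C8 to pair the two ends the wrong way round in the methoxy member, and it thought that this should raise the barrier. The forecaster expected an alkene poor in electrons in the trifluoromethyl member, with O4 meeting an electrophilic C8. The forecaster concluded that the trifluoromethyl member would have the lower barrier, and it guessed a size for the gap.

What follows is electronic energy at ωB97M-V/def2-TZVP on geometries from B3LYP-D3(BJ)/def2-SVP in the gas phase, with each barrier counted from the separated molecules, wherever nothing else is named. Each member's transition state is the endo one; the exo paths are not compared here. Endo and exo go by the alkene's methyl group here, and not by its trifluoromethyl or ether group. The blind forecast that the trifluoromethyl member would have the lower barrier holds: the barrier in electronic energy above the separated molecules at ωB97M-V/def2-TZVP//B3LYP-D3(BJ)/def2-SVP in the gas phase for the trifluoromethyl member, 13.1 kcal/mol, is lower than that for the methoxy member, 22.4 kcal/mol. On the size of the gap, the blind forecast of 2.5 kcal/mol for the gap by which the trifluoromethyl member would lie below the other, both barriers taken in electronic energy above the separated molecules at ωB97M-V/def2-TZVP//B3LYP-D3(BJ)/def2-SVP in the gas phase, came out 6.8 kcal/mol too small. From one member to the other, the barrier in electronic energy above the separated molecules at ωB97M-V/def2-TZVP//B3LYP-D3(BJ)/def2-SVP in the gas phase of the trifluoromethyl member lies 9.3 kcal/mol below that of the methoxy member.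

Now turn to each transition state. The bond orders are of Wiberg's kind, in the IAO basis, at B3LYP-D3(BJ)/def2-SVP. The changed group sits on C9. The bond to ask about is C3-C9. How far has it come? The share of its change in bond order that C3-C9 has made at the transition state of the trifluoromethyl member, 37%, is smaller than that at the transition state of the methoxy member, 46%. And the other forming bond, O4-C8? The two members are about the same in the mean share of their change in bond order that the two forming bonds have made and the share of its change in bond order that O4-C8 has made, all at the transition state. Within one member, how do the two forming bonds stand? At the transition state of the trifluoromethyl member, O4-C8 and C3-C9 are about equally far along. How evenly do the bonds change in each member? The synchronicity at the transition state of the methoxy member, 0.92, is smaller than that at the transition state of the trifluoromethyl member, 0.98.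

Where does the step end? The reaction energy in electronic energy between the separate, relaxed molecules of the two sides at ωB97M-V/def2-TZVP//B3LYP-D3(BJ)/def2-SVP in the gas phase for the trifluoromethyl member, -36.5 kcal/mol, is lower than that for the methoxy member, -34.0 kcal/mol. How does the comparison of barriers look on the geometry's own level? The barrier in electronic energy above the separated molecules at B3LYP-D3(BJ)/def2-SVP in the gas phase for the methoxy member, 17.7 kcal/mol, is higher than that for the trifluoromethyl member, 8.3 kcal/mol.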